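`O=[N+]([O-])c1ccc(/[CH:8]=[CH:3]/[CH2:5][SiH3:7])cc1`

Si7-C8 has to be made and Si7-C5 has to be broken, and both belong to one reaction: `O=[N+]([O-])c1ccc(/[CH:8]=[CH:3]/[CH2:5][SiH3:7])cc1>>O=[N+]([O-])c1ccc([C@H:8]([CH:3]=[CH2:5])[SiH3:7])cc1`. As drawn, from left to right, this step is a 1,3-silyl shift of an allylsilane.

The starting molecule, `O=[N+]([O-])c1ccc(/[CH:8]=[CH:3]/[CH2:5][SiH3:7])cc1`, has a benzene ring with two groups para to each other. One is a nitro group, and no bond of it changes as drawn. The other is a three-carbon chain joined to the ring through C8. C8 carries one hydrogen and is double-bonded to C3. C3 carries one hydrogen and is joined by a single bond to C5. C5 is a methylene carbon that holds the silyl group through Si7. Across the double bond between C8 and C3, the ring and C5 are drawn trans. Si7 bears three hydrogens and keeps all three on both sides of the arrow.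

Now the changes. Si7 leaves C5 and goes to C8, the other end of the three-carbon chain. The Si7-C5 bond breaks and the Si7-C8 bond forms. C5-C3 rises to a double bond, and C3-C8 drops to a single bond. No carbon-hydrogen bond is made or broken, and the ring and the nitro group are drawn the same on both sides.

The product, `[CH2:5]=[CH:3][C@H:8]([SiH3:7])c1ccc([N+](=O)[O-])cc1`, has its new Si7-C8 bond at a carbon with four different groups: the ring, the silyl group, a vinyl group and one hydrogen. C8 is a stereocentre, drawn as one configuration, and C5 is now the methylene end of the vinyl group.

Electronic energies in the gas phase, barriers from the reactant at its lowest located minimum; both levels on geometries from B3LYP-D3(BJ)/def2-SVP. From B3LYP-D3(BJ)/def2-SVP to B3LYP-D3(BJ)/def2-TZVP this step's barrier goes from 46.6 kcal/mol to 45.2 kcal/mol: by -1.4 kcal/mol. That move has a median of -1.3 kcal/mol in its class (138 steps computed alike) and runs from -1.6 kcal/mol to -0.9 kcal/mol in eight of ten: this step lies inside that span. A next step of this class computed alike: its barrier at B3LYP-D3(BJ)/def2-SVP plus the class's median, give or take 0.4 kcal/mol, is what to expect at B3LYP-D3(BJ)/def2-TZVP: it held in eight of ten or more of these steps. On this step itself 46.6 kcal/mol with the median added gives 45.3 kcal/mol, 0.1 kcal/mol from the 45.2 kcal/mol at B3LYP-D3(BJ)/def2-TZVP: within that allowance; without the median added the miss is 1.4 kcal/mol; this step is itself among the 138 steps counted.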